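`C[C:3](=O)[N:1](O)[C:2](C)=[CH2:9]`

Three groups sit on N1 in the reaction as drawn: `C[C:3](=O)[N:1](O)[C:2](C)=[CH2:9]>>C[C:3](=O)[CH2:9]/[C:2](C)=[N:1]\O`. They are a hydroxyl group, an acetyl group whose carbonyl carbon is C3, and an alkene unit joined through C2. Steps of two public data sets, computed anew, with the same pattern of forming, breaking and order-changing bonds between the same elements make up its class. The reactant is a neutral open-chain molecule with no ring and no formal charge. Besides its bond to N1, C3 carries a methyl group and a doubly bonded oxygen. C2 carries a methyl group and a double bond to C9. C9 is a methylene end with two hydrogens, and C2 is its one heavy neighbour. Two atoms, N1 and C2, stand between C3 and C9 along the chain, and C3 and C9 share no bond as drawn. Those four atoms are the reacting atoms.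

The hydroxyl group stays on N1 from one side of the arrow to the other. Both methyl groups stay on their carbons, and the carbonyl oxygen stays on C3. C9 has two hydrogens on both sides of the arrow, and no hydrogen changes its place anywhere in the molecule. What shifts is the acetyl group, from nitrogen to the methylene end. C3-C9 forms. N1-C3 breaks. N1-C2 rises to a double bond. C2-C9 drops to a single bond. At the saddle point the reacting atoms form a ring of four atoms.

The product is an oxime that also holds a ketone. C3 now bears C9 in place of N1, C9 is a methylene link between C3 and C2, and N1 bears its hydroxyl group and a double bond to C2.

On geometries from B3LYP-D3(BJ)/def2-SVP throughout: electronic energies in the gas phase, with barriers from the minimum at the reactant end of the path. At M06-2X/def2-TZVP this step's barrier is 61.8 kcal/mol, at ωB97M-V/def2-TZVP 61.2 kcal/mol: a move by -0.6 kcal/mol. Among the 196 steps of its class computed alike the median move is -1.6 kcal/mol; between -2.2 kcal/mol and 0.0 kcal/mol lie eight of ten: this step lies inside that span. A next step of this class computed alike: its barrier at M06-2X/def2-TZVP plus the class's median, give or take 1.6 kcal/mol, is what to expect at ωB97M-V/def2-TZVP: it held in eight of ten or more of these steps. For this step too the sum came within the allowance: 60.2 kcal/mol, 1.0 kcal/mol from its barrier at ωB97M-V/def2-TZVP; without the median added the miss is 0.6 kcal/mol; this step is itself among the 196 steps counted.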